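The structures come first: `Cc1ccc([N:9]=[N+:4]=[N-:3])cc1.C/[CH:5]=[CH:8]\[N+](=O)[O-]>>Cc1ccc([N:9]2[N:4]=[N:3][C@H:5](C)[C@@H:8]2[N+](=O)[O-])cc1`. N9 of the azide carries the tolyl ring, N3 is its free terminal nitrogen, and N4 stands between them. C8 of the alkene carries the nitro group, C5 carries the methyl group, and the two groups stand cis across C8-C5. The drawing joins N9 to C8 and N3 to C5, so two new bonds form in the same step. C8-C5 drops to a single bond, and N9-N4 drops to a single bond. The product holds a five-membered ring of N9, N4, N3, C5 and C8. The step drawn here, read from left to right, is a 1,3-dipolar cycloaddition of an azide to an alkene.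

The forecaster reasoned that the nitro group would make the alkene strongly electron-poor. It reasoned that the tolyl group on N9 would raise the reactivity of the azide toward such a partner. The forecaster expected these two pushes to lower the barrier from an unactivated case, while it expected the methyl group on C5 and the lost conjugation of the nitro group to offset part of this. The forecaster reasoned that trading a carbon-carbon pi bond and an azide pi system for two new sigma bonds would be exothermic. It expected the cis-substituted ring to trim that gain.

A word on convention: unless something else is named, an energy here is an electronic energy at ωB97M-V/def2-TZVP on geometries from B3LYP-D3(BJ)/def2-SVP in the gas phase and a barrier is counted from the separated molecules. The calculation gives a barrier of 18.1 kcal/mol at ωB97M-V/def2-TZVP//B3LYP-D3(BJ)/def2-SVP in the gas phase, in electronic energy, above the separated molecules. On the height of this saddle point, the blind forecast of 18.0 kcal/mol for the barrier in electronic energy above the separated molecules at ωB97M-V/def2-TZVP//B3LYP-D3(BJ)/def2-SVP in the gas phase came out 0.1 kcal/mol too low, which counts as a hit.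

The same saddle point carries other numbers. Zero-point energy brings a barrier of 19.2 kcal/mol at ωB97M-V/def2-TZVP//B3LYP-D3(BJ)/def2-SVP in the gas phase, in electronic energy with zero-point energy, above the separated molecules. Enthalpy brings a barrier of 18.6 kcal/mol at ωB97M-V/def2-TZVP//B3LYP-D3(BJ)/def2-SVP in the gas phase, in enthalpy, above the separated molecules. The free energy of activation is the difference in Gibbs free energy between the saddle point and the separated molecules, taken at a chosen temperature and standard state. The harmonic treatment yields a barrier of 32.9 kcal/mol at ωB97M-V/def2-TZVP//B3LYP-D3(BJ)/def2-SVP in the gas phase, in free energy (harmonic, 1 atm), above the separated molecules. The low modes after Grimme yield a barrier of 33.5 kcal/mol at ωB97M-V/def2-TZVP//B3LYP-D3(BJ)/def2-SVP in the gas phase, in free energy (low modes after Grimme, 1 atm), above the separated molecules. A change of standard state turns the harmonic figure into a barrier of 31.0 kcal/mol at ωB97M-V/def2-TZVP//B3LYP-D3(BJ)/def2-SVP in the gas phase, in free energy (harmonic, 1 M), above the separated molecules. The same change turns the Grimme figure into a barrier of 31.6 kcal/mol at ωB97M-V/def2-TZVP//B3LYP-D3(BJ)/def2-SVP in the gas phase, in free energy (low modes after Grimme, 1 M), above the separated molecules.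

The level of theory is the next thing to vary: on the geometries optimised at B3LYP-D3(BJ)/def2-SVP, the saddle point's and those of the minima on both sides, the barrier in electronic energy above the separated molecules in the gas phase comes to 11.7 kcal/mol at B3LYP-D3(BJ)/def2-SVP, 19.1 kcal/mol at B3LYP/6-31G(d), 15.1 kcal/mol at PBE0-D3(BJ)/def2-TZVP, 20.9 kcal/mol at ωB97X-D/def2-TZVP and 18.1 kcal/mol at ωB97M-V/def2-TZVP. Taking the levels one at a time, set against B3LYP-D3(BJ)/def2-SVP, B3LYP/6-31G(d)//B3LYP-D3(BJ)/def2-SVP raises the barrier, counted from the separated molecules, by 7.4 kcal/mol; both barriers are in electronic energy in the gas phase. Next, set against B3LYP-D3(BJ)/def2-SVP, PBE0-D3(BJ)/def2-TZVP//B3LYP-D3(BJ)/def2-SVP raises the barrier, counted from the separated molecules, by 3.4 kcal/mol; both barriers are in electronic energy in the gas phase. Then, set against B3LYP-D3(BJ)/def2-SVP, ωB97X-D/def2-TZVP//B3LYP-D3(BJ)/def2-SVP raises the barrier, counted from the separated molecules, by 9.2 kcal/mol; both barriers are in electronic energy in the gas phase.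

Solvent enters last. Going from the gas phase to a conductor-like polarizable continuum model of acetonitrile at B3LYP-D3(BJ)/def2-SVP, in electronic energy, raises the barrier, counted from the separated molecules, by 1.5 kcal/mol. A second model follows: going from the gas phase to the SMD (solvation model based on density) continuum model of acetonitrile at B3LYP-D3(BJ)/def2-SVP, in electronic energy, moves the barrier, counted from the separated molecules, by 0.5 kcal/mol: the two values count as about the same. The other solvent receives the same two treatments: going from the gas phase to a conductor-like polarizable continuum model of toluene at B3LYP-D3(BJ)/def2-SVP, in electronic energy, moves the barrier, counted from the separated molecules, by 0.9 kcal/mol: the two values count as about the same, and going from the gas phase to the SMD (solvation model based on density) continuum model of toluene at B3LYP-D3(BJ)/def2-SVP, in electronic energy, moves the barrier, counted from the separated molecules, by 0.3 kcal/mol: the two values count as about the same.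

The step leads on to the product. The path has a -28.8 kcal/mol reaction energy at ωB97M-V/def2-TZVP//B3LYP-D3(BJ)/def2-SVP in the gas phase, in electronic energy, between the minima at the two ends of the path. It also has a -22.2 kcal/mol reaction energy at B3LYP-D3(BJ)/def2-SVP in the gas phase, in electronic energy, between the minima at the two ends of the path. The two sides show a -33.8 kcal/mol reaction energy at ωB97M-V/def2-TZVP//B3LYP-D3(BJ)/def2-SVP in the gas phase, in electronic energy, between the separate, relaxed molecules of the two sides. The blind forecast of -28.0 kcal/mol for the reaction energy in electronic energy between the separate, relaxed molecules of the two sides at ωB97M-V/def2-TZVP//B3LYP-D3(BJ)/def2-SVP in the gas phase came out 5.8 kcal/mol too high.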